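Let us start with what stands on the board. The reactant `N[c:5]1[o:3][cH:1][n:6][cH:7]1` is a five-membered ring: O3 bridges C5 and C1, N6 bridges C1 and C7, and C7 is joined back to C5. An amino group sits on C5, next to O3. C1 and C7 each carry one hydrogen. The product `N[C:5](=[O:3])[C@@H:7]1[N:6]=[CH:1]1` holds a three-membered ring of C7, N6 and C1, and C5 hangs outside it as an amide carbon with O3 as its carbonyl oxygen. So two bonds must change as drawn. C1-O3 breaks. C7-C1 forms, across N6.

What would one expect from the structures alone? The forecaster reasoned that the amino group on C5 would push electron density toward O3, so that C5 could take on carbonyl character once O3 stopped bridging. It reasoned that this donation would help the ring oxygen to let go of C1, and that C1 would then be left on N6 to be captured by C7. The forecaster expected the breaking to run ahead of the ring closure, with C7 and C1 still apart during the stretching. It expected one saddle with a distinct closure stage behind it, so the path should have two stages. The forecaster judged that the reaction should be strongly uphill, and that the transition state should therefore be late. The forecaster argued that the ring's stabilization would be given up and a small ring built, so the barrier should be costly.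

Now we walk the path. Two conventions come in here: barriers are counted from the minimum at the reactant end of the path; unless something else is named they are given in electronic energy, in the gas phase, at B3LYP-D3(BJ)/def2-SVP. Also, the bond orders are of Wiberg's kind, in the IAO basis and the charges are IAO charges.

We look at the reactant end, at the distance across N6 and at the ring oxygen's hold on C1: 3% into the stretch of the path in which the bonds change, the electronic energy at B3LYP-D3(BJ)/def2-SVP in the gas phase stands at 7.7 kcal/mol above the minimum at the reactant end of the path; C7-C1 is 2.14 Å long (bond order 0.07), C1-O3 is 1.52 Å long (0.92).

Next we ask where the top of the path lies. The calculation gives that the transition state comes at 62% of the stretch of the path in which the bonds change. The height there comes out as an 81.0 kcal/mol barrier in electronic energy above the minimum at the reactant end of the path at B3LYP-D3(BJ)/def2-SVP in the gas phase. Beside it, on the same geometry, the calculation gives a 79.2 kcal/mol barrier in electronic energy above the minimum at the reactant end of the path at ωB97M-V/def2-TZVP//B3LYP-D3(BJ)/def2-SVP in the gas phase. On the height, then: the blind forecast of 56.0 kcal/mol for the barrier in electronic energy above the minimum at the reactant end of the path at B3LYP-D3(BJ)/def2-SVP in the gas phase came out 25.0 kcal/mol too low.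

How far have the two bonds come at that top? The calculation finds that at the transition state, C1-O3 is further along than C7-C1. On the position of the saddle: the blind forecast that the transition state would be late does not hold: judged by how far the bond changes have come, the transition state is central.

Do the two bonds change as a pair or in sequence? For the oxygen's bond, C1-O3 is half changed at 39% of the stretch of the path in which the bonds change. For the ring closure, C7-C1 is half changed at 67% of that stretch. On the sequence: the blind forecast that C1-O3 would change before C7-C1 along the path holds: along the path C1-O3 changes before C7-C1. On the shape of the path: the forecast that the path would run in two stages does not hold: the path runs in one stage.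

What remains is the product end, where we look again at the same two distances, now with C7, N6 and C1 as a small ring and O3 on C5 alone: 99% into the stretch of the path in which the bonds change, the electronic energy at B3LYP-D3(BJ)/def2-SVP in the gas phase stands at 39.2 kcal/mol above the minimum at the reactant end of the path; C7-C1 is 1.49 Å long (bond order 0.93), C1-O3 is 2.28 Å long (0.08).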